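Notes to self on the cycloaddition `CC(=O)/[CH:9]=[N+:1](/C)[O-:8].O=C(C(F)(F)F)[CH:4]=[CH2:5]>>CC(=O)[C@@H:9]1[N:1](C)[O:8][C@H:4](C(=O)C(F)(F)F)[CH2:5]1`.

Start with what the drawings show. In `CC(=O)/[CH:9]=[N+:1](/C)[O-:8]` the reacting atoms are C9, N1 and O8. C9 carries an acetyl group and one hydrogen, N1 carries a methyl group and the formal positive charge, O8 carries the formal negative charge and is bonded to N1 alone. In `O=C(C(F)(F)F)[CH:4]=[CH2:5]` the reacting atoms are C4 and C5. C5 is the free methylene end, and C4 sits next to the carbonyl group that bears the trifluoromethyl group. The product `CC(=O)[C@@H:9]1[N:1](C)[O:8][C@H:4](C(=O)C(F)(F)F)[CH2:5]1` has a ring of five atoms, with the acetyl group still on C9 and the trifluoroacetyl group still on C4.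

Bookkeeping of the bonds. C9-C5 forms and O8-C4 forms; these two close the ring. C9-N1 drops to a single bond, and C5-C4 drops to a single bond. The N1-O8 link is drawn single on both sides, so I leave it alone. At the saddle point the reacting atoms form a ring of five atoms, and the arrangement is exo.

Open questions for the walk along the path. Do the two new bonds change together or one after the other? Where on the path does the transition state lie? How high is the barrier?

Conventions, so that I do not trip over them later: the charges are IAO charges and the bond orders are of Wiberg's kind, in the IAO basis. Also, energies are given in electronic energy at B3LYP-D3(BJ)/def2-SVP in the gas phase, unless something else is named, and a barrier is counted from the complex of the two partners.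

Now the walk, from the reactant end. The thing to look at on the way up is the pair of distances between the two molecules, carbon to carbon on one side and oxygen to carbon on the other, each with its bond order. In the calculation, 24% into the stretch of the path in which the bonds change, the electronic energy at B3LYP-D3(BJ)/def2-SVP in the gas phase stands at 8.0 kcal/mol above the complex of the two partners; C9-C5 is 2.37 Å long (bond order 0.18), O8-C4 is 2.45 Å long (0.11).

Next question: where is the top? According to the computed path, the transition state lies at 46% of the stretch of the path in which the bonds change. On its character, judged by how far the bond changes have come, the transition state is early.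

How high is it? The climb comes out as a 12.2 kcal/mol barrier in electronic energy above the complex of the two partners at B3LYP-D3(BJ)/def2-SVP in the gas phase. A single-point energy on the same geometry gives a 15.1 kcal/mol barrier in electronic energy above the complex of the two partners at ωB97M-V/def2-TZVP//B3LYP-D3(BJ)/def2-SVP in the gas phase.

Then the question of the sequence of the two ring-closing bonds. Along the path C9-C5 changes before O8-C4. As for the overall shape, the path runs in one stage.

What remains is the product end. There I want to see both new ring bonds again, their lengths and bond orders side by side, and where the energy stands against the complex. Close to the end of the walk, 96% into the stretch of the path in which the bonds change, the electronic energy at B3LYP-D3(BJ)/def2-SVP in the gas phase stands at 8.2 kcal/mol below the complex of the two partners; C9-C5 is 1.58 Å long (bond order 0.93), O8-C4 is 1.58 Å long (0.84).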